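`C[c:9]1[n:6][n:3][n:1](-c2ccc(-c3cccc(Cl)c3)cc2)[n:4]1`

What has to happen to C9-N6, N1-N3, C9-N4 and N3-N6 in `C[c:9]1[n:6][n:3][n:1](-c2ccc(-c3cccc(Cl)c3)cc2)[n:4]1>>C[C:9]#[N+:4][N-:1]c1ccc(-c2cccc(Cl)c2)cc1.[N:6]#[N:3]`? As drawn, from left to right, this step is a loss of dinitrogen from a 2,5-disubstituted tetrazole to a nitrile imine. Look at the reactant, `C[c:9]1[n:6][n:3][n:1](-c2ccc(-c3cccc(Cl)c3)cc2)[n:4]1`. It holds a ring of five atoms, four nitrogens and one carbon: C9 is bonded to N6 and N4, N6 to N3, N3 to N1, and N1 to N4. What sits on these atoms? C9 carries a methyl group. N1 carries the aryl group, a benzene ring linked at its para position to a second benzene ring, and that second ring bears a chlorine meta to the link. N3, N4 and N6 carry no substituent. So the two substituents stand on C9 and N1, with N6 and N3 between them along one side of the ring and N4 along the other.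

Which bonds break? C9-N6 breaks, and N1-N3 breaks. Each of them is a bond of the ring, and with both broken no ring of five atoms remains. The atoms now belong to two molecules: one molecule stands on the left of the arrow, two on the right. How many bonds form between atoms that were apart? None: every bond between these atoms in the products joins atoms already bonded in the ring. The methyl group and the two benzene rings take no part in any bond change.

What is new in the products? N3-N6 is the triple bond of dinitrogen, `N#N`. The other product, `C[C:9]#[N+:4][N-:1]c1ccc(-c2cccc(Cl)c2)cc1`, is an open chain: C9-N4 is drawn as a triple bond, N4 bears a formal positive charge, and N1 bears a formal negative charge, with the methyl group still on C9 and the aryl group still on N1.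

B3LYP-D3(BJ)/def2-SVP for energies, geometries and harmonic frequencies alike, an ideal gas at 298.15 K and 1 atm; in this class one molecule passes through the saddle point, and barriers count from the minimum at the reactant end of the path. From electronic to Gibbs free energy a barrier adds three changes: zero-point energy, thermal enthalpy, and entropy times minus the temperature. 38.7 kcal/mol in electronic energy, 34.2 kcal/mol in free energy: a correction of -4.5 kcal/mol. By itself the entropy term is -1.6 kcal/mol: on one molecule's way to the saddle point, translation and nearly all rotation stay as they were. In the 56 reactions counted for this class the median correction is -4.3 kcal/mol, four in five from -4.9 kcal/mol to -3.9 kcal/mol; here it lies inside that range. A margin of 0.6 kcal/mol around the electronic barrier less 4.3 kcal/mol took in at least four in five of these reactions: keep it for a further reaction. Here: 34.4 kcal/mol with the median correction, 34.2 kcal/mol by the calculation: 0.2 kcal/mol apart, inside the margin.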